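Let us start with what is drawn on the board. The diene is `F[C:8]([CH:9]=[CH2:6])=[CH2:1]`: four carbons in a row, C1, C8, C9, C6, with the fluorine on the inner carbon C8, next to the methylene end C1. The other methylene end, C6, sits next to C9, which carries only hydrogen. The alkene is `O=[N+]([O-])[CH:3]=[CH2:5]`: the nitro group is on C3, and C5 is a plain methylene end.

Two new carbon-carbon bonds have to close a ring of six atoms, and there are two ways to pair the ends. In the para pairing C1-C5 forms and C6-C3 forms, giving `O=[N+]([O-])[C@@H:3]1[CH2:6][CH:9]=[C:8](F)[CH2:1][CH2:5]1`. In the meta pairing C6-C5 forms and C1-C3 forms, giving `O=[N+]([O-])[C@H:3]1[CH2:5][CH2:6][CH:9]=[C:8](F)[CH2:1]1`. In both, C9-C8 rises to a double bond, and C1-C8, C6-C9 and C3-C5 drop to single bonds. Each pairing comes as an endo and an exo transition state, and that gives us four paths from the same two molecules.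

What would one say from the structures alone? The forecaster reasoned that the nitro group pulls electron density out of the alkene, so that C5 should be the more electrophilic end. It reasoned that the lone pairs of fluorine would enrich C1 and not the distant C6, so C1 should pair with C5. The forecaster also thought that this pairing would keep fluorine and the nitro group apart around the ring. The forecaster expected that both para barriers would lie below both meta barriers. Within each pairing, the forecaster argued that the endo arrangement would gain an attraction between the nitro group and the diene, and that this gain should be smaller than the regiochemical gap.

Before any energy goes on the board, our convention: the level is ωB97M-V/def2-TZVP//B3LYP-D3(BJ)/def2-SVP in the gas phase and the energies are given in electronic energy, unless something else is named; a barrier is counted from the separated molecules. Now the ranking of the four: the blind forecast that the barriers would rise in the order the endo para path, the exo para path, the endo meta path and the exo meta path holds as far as the calculation tells them apart: in rising order of the barrier in electronic energy above the separated molecules at ωB97M-V/def2-TZVP//B3LYP-D3(BJ)/def2-SVP in the gas phase: the exo para path, 16.1 kcal/mol, and the endo para path, 16.2 kcal/mol, about the same; the endo meta path, 17.5 kcal/mol, and the exo meta path, 17.5 kcal/mol, about the same.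

Let us look at the para pair by itself. The barrier in electronic energy above the separated molecules at ωB97M-V/def2-TZVP//B3LYP-D3(BJ)/def2-SVP in the gas phase of the endo para path and that of the exo para path lie 0.1 kcal/mol apart, which counts as about the same. On that pair, the exo para path and the endo para path lie too close to name a winner. Against the meta pairing, the barrier in electronic energy above the separated molecules at ωB97M-V/def2-TZVP//B3LYP-D3(BJ)/def2-SVP in the gas phase of the endo meta path lies 1.4 kcal/mol above that of the exo para path.

Next we ask what the four saddle points look like, and for that we need one more convention: by bond order is meant the Wiberg bond order in the IAO basis, by charge the IAO charge, at B3LYP-D3(BJ)/def2-SVP. On their position along the path, the transition state is early in all four paths. For the exo para path, on average the two forming bonds stand at 33% of their change in bond order at the transition state of the exo para path. How evenly do the two new bonds grow? The calculation sorts the paths in rising order of the synchronicity at the transition state: the exo para path, 0.69, and the endo para path, 0.70, about the same; the exo meta path, 0.77, and the endo meta path, 0.78, about the same. Within the para pairing we can also name the bond that is ahead: C1-C5 is further along than C6-C3 at the transition state of the exo para path, and at the transition state of the endo para path, C1-C5 is further along than C6-C3.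

The last column on the board is the product side, where the calculation has the four paths in rising order of the reaction energy in electronic energy between the separate, relaxed molecules of the two sides at ωB97M-V/def2-TZVP//B3LYP-D3(BJ)/def2-SVP in the gas phase: the endo para path, -50.8 kcal/mol, and the exo para path, -50.8 kcal/mol, and the endo meta path, -50.2 kcal/mol, and the exo meta path, -50.2 kcal/mol, about the same.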